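A: The step as drawn is `CC1=C(C(=O)[O-])N2C(=O)[C@@H](NC(=O)[C@H](Br)c3ccccc3)[C@H]2[S@@+:5]([O-:4])C1.[CH3:1][Br:8]>>CC1=C(C(=O)[O-])N2C(=O)[C@@H](NC(=O)[C@H](Br)c3ccccc3)[C@H]2[S@@+:5]([O:4][CH3:1])C1.[Br-:8]`. On the left, O4 carries a negative charge and sits on S5, which carries a positive charge and is bonded to two ring carbons. In the bromomethane, C1 bears three hydrogens and Br8.

B: And on the right?

A: O4-C1 forms and C1-Br8 breaks, so O4 now bears the methyl group and Br8 stands alone as bromide. S5 keeps its positive charge in the product, and the carboxylate group and the side chain with the other bromine are drawn unchanged. The drawing shows an SN2 attack on an alkyl halide by an anion.

B: How high does the barrier lie, then? Which kind of energy is meant, and where does the count begin?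

A: One convention for now: the scale is gas-phase electronic energy, from the separated molecules, unless said otherwise. The neural network potential OrbMol v2 provided energies and coordinates. The saddle point of this step has a barrier of 21.1 kcal/mol, in electronic energy, above the isolated molecules. The path began from a single starting conformer.

B: And in free energy?

A: In free energy (low modes treated after Grimme, 298 K, 1 atm), the barrier counted from the separate molecules lies 11.7 kcal/mol above its value in electronic energy. The same saddle point now carries a barrier of 32.8 kcal/mol, in free energy, above the separate molecules.

B: What do the low modes after Grimme mean?

A: Each vibration's entropy lies between that of a harmonic oscillator and that of a free rotor, the softer the vibration the closer to the rotor, while zero-point energy and enthalpy stay harmonic.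

B: Where else can the count begin?

A: At the minimum that holds both partners. From the partners' complex the electronic barrier is 6.4 kcal/mol higher than from the separate molecules. For the saddle point the calculation yields a barrier of 27.5 kcal/mol, in electronic energy, above the complex of both partners.

B: And the free energy from that same minimum?

A: There the saddle point has a barrier of 28.7 kcal/mol, in free energy, above the two partners' complex. The potential stands in for ωB97M-V in def2-TZVPD.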